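A: In `CC(C)(C)[C@@:1]1(C(F)(F)F)[CH2:2][C:4](=O)[O:5]1>>CC(C)(C)[C:1](C(F)(F)F)=[CH2:2].O=[C:4]=[O:5]` two bonds have to break, C2-C4 and C1-O5, and none has to form between atoms that start unbonded. C2-C1 rises to a double bond, and O5-C4 rises to a double bond.

B: What does the reactant look like around those bonds?

A: It is a lactone with a four-membered ring, `CC(C)(C)[C@@:1]1(C(F)(F)F)[CH2:2][C:4](=O)[O:5]1`, and the ring runs C1, C2, C4, O5 and back to C1. Its carbonyl carbon is C4, which also carries the ring oxygen O5 and the methylene carbon C2.

B: And the substituents?

A: Both stand on C1: the tert-butyl group and the trifluoromethyl group. C2 carries two hydrogens besides its ring bonds.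

B: Is C1 a stereocentre?

A: Yes, it bears four different groups, counting its ring neighbours O5 and C2.

B: What leaves the ring, then?

A: C4 departs with both of its oxygens, the carbonyl oxygen and O5, as carbon dioxide, `O=C=O`. C1 and C2 stay joined and become `[CH2:2]=[C:1](C(C)(C)C)C(F)(F)F`, with C2 as the methylene end.

B: And the stereocentre?

A: It is gone: C1 has three neighbours in the product, its two groups and C2, and the drawn double bond to C2 takes the place of the bond to O5.

B: Does anything outside the ring change its bonds?

A: As drawn, the tert-butyl and trifluoromethyl groups come through untouched, and so does the carbonyl bond at C4.

B: How high is the barrier for this one step?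

A: Energies are electronic, at B3LYP-D3(BJ)/def2-SVP; the barrier is counted from the minimum at the reactant end of the path; each number in a solvent rests on single points at the gas-phase geometries and is set against the gas phase; 0.5 kcal/mol or less counts as about the same. For the loss of carbon dioxide from the ring, the calculation arrives at a barrier of 39.0 kcal/mol in the gas phase.

B: Acetonitrile lowers the barrier by 1.3 kcal/mol in the conductor-like model and lowers it by 0.8 kcal/mol in SMD.

A: Toluene lowers the barrier by 0.6 kcal/mol in the conductor-like model and lowers it by 0.3 kcal/mol in SMD: the second counts as about the same as in the gas phase.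

B: Of the two solvents in the conductor-like model, acetonitrile gives the lower barrier, by 0.7 kcal/mol.

A: Charges are IAO charges.

B: The labelled atoms are C1, C2, C4 and O5, the atoms of the ring as drawn, and at them C2-C4 and C1-O5 break and C2-C1 and O5-C4 rise to double bonds.

A: The labelled atoms bear 0.26 e more charge, whatever its sign, at the transition state than at the reactant end of the path. Of every 100 steps computed alike whose labelled atoms bear over 0.10 e more charge, signs aside, at the transition state, acetonitrile in the conductor-like model lowers the barrier in 64, leaves it about the same in 20 and raises it in 16: this step is one of the 64 with the lower barrier; in SMD acetonitrile lowers this step's barrier.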